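In `CC(=O)O[C:4](=[CH2:8])[CH2:9][Se@@:2](C)=[O:6]>>CC(=O)O[C:4]([CH2:8][O:6][Se:2]C)=[CH2:9]`, the groups at the reacting atoms can be read straight off the drawing: an acetoxy group sits on C4, and C4 has two carbon neighbours, the methylene end C8 through a double bond and the methylene C9 through a single bond. As drawn, from left to right, this step is a [2,3]-sigmatropic rearrangement of an allylic sulfoxide or selenoxide (the Mislow-Evans type). The reactant is a three-carbon allyl chain, C8, C4 and C9, with its selenium atom, Se2, on C9. Se2 bears a methyl group and a doubly bonded oxygen, O6, and the drawing marks Se2 as a stereocentre. The product is an isomer of the reactant, again with a three-carbon allyl chain and an acetoxy group on C4, but with the heteroatoms on the other end of that chain: C8 carries O6, and O6 carries Se2 with its methyl group. The stereo mark on Se2 is gone from the drawing, and C9 is now the methylene end. On the product side, C8-O6 is a new bond, and C9-Se2 is lost. C4-C9 rises to a double bond. C8-C4 drops to a single bond, and Se2-O6 drops to a single bond. Both levels are run on one set of geometries, from B3LYP-D3(BJ)/def2-SVP; all energies are electronic energies in the gas phase; reaction energies are differences between the reactant and the product, each at its lowest located minimum. This step's reaction energy reads -17.1 kcal/mol at B3LYP-D3(BJ)/def2-SVP and -12.8 kcal/mol at ωB97M-V/def2-TZVP, a shift of +4.3 kcal/mol. For this class (139 counted steps), the shift has its median at +8.8 kcal/mol; +2.1 kcal/mol to +10.7 kcal/mol holds eight of ten; this step is among those counted and lies inside that span. On a further step of the class, add 8.8 kcal/mol to its reaction energy at B3LYP-D3(BJ)/def2-SVP to estimate the one at ωB97M-V/def2-TZVP, allowing 6.7 kcal/mol, as far as that span reaches from the median; such a margin covers the move from one level to the other and says nothing of the error left at the second. On this step: -17.1 kcal/mol plus 8.8 kcal/mol gives -8.3 kcal/mol; the calculation at ωB97M-V/def2-TZVP has -12.8 kcal/mol, a gap of 4.5 kcal/mol, inside the margin.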